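The molecule is an open chain: an imine carbon bearing a methyl group, then a methylene, then an enediamine whose two alkene carbons each carry an amino group.

`[H]/N=[C:7](\C)[CH2:9]/[C:2](N)=[CH:6]\N>>[H]/N=[C:7](\C)[CH:6](N)[C:2](N)=[CH2:9]`

The imine carbon changes its place on the chain, from the methylene to the outer alkene carbon: C7-C6 forms and C9-C7 breaks. The product is drawn with a terminal methylene.

In the order reactant end of the path, transition state, product end, the bonds that change have these Wiberg orders (IAO basis, at B3LYP-D3(BJ)/def2-SVP): C7-C6 0.02, 0.32, 0.95; C9-C7 0.98, 0.37, 0.02; C9-C2 0.99, 1.17, 1.78; C2-C6 1.73, 1.16, 0.96.

C9-C7 is the bond between the methylene and the imine carbon, and C7-C6 joins the imine carbon to the alkene carbon that bears the terminal amino group. The calculation finds that among the bonds that form or break the one furthest along at the transition state is C9-C7, which breaks, at 64% of its change in bond order; the one least far along is C7-C6, which forms, at 32%.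

The reacting atoms form a ring of four atoms at the transition state, with C2, the inner amino-bearing carbon, between C9 and C6.

The transition state has a single imaginary frequency of 610i cm-1; of the stretching of the two forming and breaking bonds in that mode C9-C7 makes up the largest share, 61%.

Atom by atom, the IAO charge, at B3LYP-D3(BJ)/def2-SVP, in e at the reactant end of the path, the transition state, the product end: C7 0.21, 0.23, 0.20; C9 -0.28, -0.42, -0.42; C2 0.13, 0.20, 0.13; C6 -0.17, -0.13, -0.02.

C9 is the methylene carbon, flanked in the reactant by the imine carbon and by the inner alkene carbon. According to the computed charges, the largest shift toward negative charge among the labelled atoms on the way to the transition state is C9's: 0.14 e.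

Signs left aside, there is more charge on the labelled atoms at the transition state than at the reactant end of the path or at the product end.

Two of the changing bonds end at C9, the one to the imine carbon and the one to C2.

The Wiberg orders of an atom's own changing bonds, summed at the reactant end of the path, then at the transition state, then at the product end: C9 (C9-C7 and C9-C2): 1.97, 1.54, 1.80, with its lowest value at the transition state.

For the migration of the imine carbon across the three-carbon unit the calculation gives a barrier in electronic energy above the minimum at the reactant end of the path at ωB97M-V/def2-TZVP//B3LYP-D3(BJ)/def2-SVP in the gas phase that comes to 77.2 kcal/mol.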